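Which bonds have to break, and between which labelled atoms, in `COC(=O)[C@@H](C)[c:4]1[n:8][s:6][c:2](=O)[o:9]1>>COC(=O)[C@@H](C)[C:4]#[N+:8][S-:6].O=[C:2]=[O:9]`? The step drawn here, read from left to right, is a loss of carbon dioxide from a 1,3,4-oxathiazol-2-one to a nitrile sulfide. The two bonds to break are C4-O9 and S6-C2, and both lie in the ring of the reactant. On the left you have one molecule, with a five-membered ring built from C4, N8, S6, C2 and O9. C2 is bonded to S6 and O9 and carries a carbonyl oxygen outside the ring. C4 is bonded to N8 and O9 and bears the side chain, a stereocentre with a hydrogen, a methyl group and a methyl ester group. What stands on the right? Two molecules. One is carbon dioxide, with C2 between O9 and the carbonyl oxygen, and here C2-O9 rises to a double bond. The other is the nitrile sulfide, an open chain of C4, N8 and S6 that ends at S6, with C4-N8 drawn as a triple bond. Where do the formal charges sit? N8 carries the positive charge and S6 the negative one. Is any bond made between atoms that were apart in the ring? None is.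

All energies are electronic energies in the gas phase; each reaction energy is taken between the separate, relaxed molecules of the two sides; the geometries come from B3LYP-D3(BJ)/def2-SVP and stay the same at both levels. At B3LYP-D3(BJ)/def2-SVP this step's reaction energy is 17.2 kcal/mol; at B3LYP-D3(BJ)/def2-TZVP it is 14.2 kcal/mol, a shift of -3.0 kcal/mol. Over 261 counted steps of this class, the shift has a median of -2.9 kcal/mol, eight of ten from -3.2 kcal/mol to -2.2 kcal/mol; among those counted, this step lies inside that span. For a further step in this class, its reaction energy at B3LYP-D3(BJ)/def2-SVP less 2.9 kcal/mol stands for the one at B3LYP-D3(BJ)/def2-TZVP, allowing 0.7 kcal/mol (how far that span reaches from its median); the margin tells how well the one level can stand in for the other in this class, not how accurate either is. Applied to this step, the rule turns 17.2 kcal/mol into 14.3 kcal/mol (less 2.9 kcal/mol); the value computed at B3LYP-D3(BJ)/def2-TZVP is 14.2 kcal/mol, a gap of 0.1 kcal/mol, inside the margin.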